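Which bonds change in the step `C[C:9](=[O:3])[N-:4][N+:1]#[C:7]c1ccncc1>>C[c:9]1[o:3][c:7](-c2ccncc2)[n:1][n:4]1`, and what barrier does it carry?

As drawn, C9 bears a methyl group, a double bond to O3 and a single bond to N4, an acetyl group on nitrogen. N4 carries the formal negative charge and is bonded to N1, which carries the formal positive charge. N1 is triple-bonded to C7, and C7 bears a pyridine ring, attached through the ring carbon across from the ring nitrogen. The two formal charges cancel, and the reactant `CC(=O)[N-][N+]#Cc1ccncc1` is neutral overall.

The step drawn here, read from left to right, is a ring closure of an N-acyl nitrile imine to a 1,3,4-oxadiazole.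

The reactant is an open chain of five atoms in the sequence O3, C9, N4, N1, C7, with O3 and C7 at its two ends and unbonded to each other. The new bond C7-O3 forms between those ends. The C9-O3 bond drops to a single bond. The N4-C9 bond rises to a double bond when the product is written with alternating single and double bonds. Written the same way, C7-N1, a triple bond in the reactant, is a double bond in the product. The methyl group and the pyridine ring stay on their carbons throughout, and no atom is lost or gained.

The product `C[c:9]1[n:4][n:1][c:7](-c2ccncc2)[o:3]1` has a new five-membered ring of one oxygen, two nitrogens and two carbons. O3 now bears both C7 and C9, C9 keeps the methyl group, C7 keeps the pyridine ring, and the formal charges are gone.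

Gas phase, electronic energies, barriers from the reactant at its lowest located minimum; the geometries come from B3LYP-D3(BJ)/def2-SVP.

At B3LYP-D3(BJ)/def2-SVP this step's barrier is 6.0 kcal/mol, at B3LYP-D3(BJ)/def2-TZVP 5.8 kcal/mol: a move by -0.2 kcal/mol.

Over 97 steps of the class, computed alike, that change has a median of -0.2 kcal/mol; its middle eight tenths run from -0.9 kcal/mol to -0.1 kcal/mol: this step lies inside that span.

Between B3LYP-D3(BJ)/def2-SVP and B3LYP-D3(BJ)/def2-TZVP the class's median move is small, -0.2 kcal/mol: on a next step of this class computed alike it is the allowance that counts: 0.7 kcal/mol around the barrier at B3LYP-D3(BJ)/def2-SVP with the median added, as in eight of ten or more of these steps.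

For this step too the sum came within the allowance: 5.8 kcal/mol, 0.0 kcal/mol from its barrier at B3LYP-D3(BJ)/def2-TZVP; with nothing added the two barriers lie 0.2 kcal/mol apart; this step is itself among the 97 steps counted.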